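`C[C:1](=[CH2:4])/[CH:7]=[CH:8]/C.O=[N+]([O-])[CH:9]=[CH2:3]`

What happens to the barrier of this ring closure when the group on C9 is a nitro group, and what happens when it is a formyl group?

Let us begin with what the drawings show. The diene is `[CH2:4]=[C:1](C)/[CH:7]=[CH:8]/C`, and it stays the same in both reactions. C1 carries a methyl group, and so does C8. The partner is either `[CH2:3]=[CH:9][N+](=O)[O-]` or `[CH2:3]=[CH:9]C=O`, an alkene with a methylene end at C3 and the varied group on C9. Call these two reactions the nitro member and the formyl member. The group sits directly on an atom that gains a bond: C8-C9 forms, and at the other end of the alkene C4-C3 forms. C1-C7 rises to a double bond while C1-C4, C7-C8 and C3-C9 drop to single bonds, and a six-membered ring closes. Nothing else differs between the two reactions.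

What would one expect from these structures alone? The forecaster reasoned that the nitro group would withdraw electrons more strongly than the formyl group. It expected the acceptor orbital of the alkene to lie lower with nitro on C9. A smaller gap to the donor orbital of the diene should then give a lower electronic barrier. The forecaster assumed that both alkenes would deform to a similar extent. The forecaster concluded that the nitro member would have the lower barrier, and it guessed a size for the gap as well.

What follows is electronic energy at ωB97M-V/def2-TZVP on geometries from B3LYP-D3(BJ)/def2-SVP in the gas phase wherever nothing else is named, with each barrier counted from the separated molecules. On the order of the two members, the blind forecast that the nitro member would have the lower barrier holds: the barrier in electronic energy above the separated molecules at ωB97M-V/def2-TZVP//B3LYP-D3(BJ)/def2-SVP in the gas phase for the nitro member, 13.4 kcal/mol, is lower than that for the formyl member, 17.3 kcal/mol. The blind forecast of 3.0 kcal/mol for the gap by which the nitro member would lie below the other, both barriers taken in electronic energy above the separated molecules at ωB97M-V/def2-TZVP//B3LYP-D3(BJ)/def2-SVP in the gas phase, came out 0.9 kcal/mol too small, which counts as a hit. For the one change on C9, the barrier in electronic energy above the separated molecules at ωB97M-V/def2-TZVP//B3LYP-D3(BJ)/def2-SVP in the gas phase of the nitro member lies 3.9 kcal/mol below that of the formyl member.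

Now, what do the two transition states look like? By bond order is meant the Wiberg bond order in the IAO basis, by charge the IAO charge, at B3LYP-D3(BJ)/def2-SVP. The change sits on C9, and the bond to ask about is C8-C9, the one that ends on that atom. At the transition state of the nitro member, C8-C9 is less advanced than C4-C3. Looking then at the formyl reaction, C4-C3 is further along than C8-C9 at the transition state of the formyl member. The transition state is early in both members. Set the two members beside each other on the remaining measures, and the two members are about the same in the mean share of their change in bond order that the two forming bonds have made, the charge on C4, the charge on C8, the charge on C3 and the synchronicity, all at the transition state. Turning to the atom that carries the group, the charge on C9 at the transition state of the formyl member, -0.23 e, is more negative than that at the transition state of the nitro member, -0.14 e.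

Where does the step end? The products are `C[C:1]1=[CH:7][C@@H:8](C)[C@H:9]([N+](=O)[O-])[CH2:3][CH2:4]1` from the nitro alkene and `C[C:1]1=[CH:7][C@@H:8](C)[C@H:9](C=O)[CH2:3][CH2:4]1` from the formyl alkene, each with C1-C7 as its ring double bond. For the energy of the whole step, the reaction energy in electronic energy between the separate, relaxed molecules of the two sides at ωB97M-V/def2-TZVP//B3LYP-D3(BJ)/def2-SVP in the gas phase for the formyl member, -44.2 kcal/mol, is higher than that for the nitro member, -51.0 kcal/mol.

One further comparison remains, at the level that made the geometries. The barrier in electronic energy above the separated molecules at B3LYP-D3(BJ)/def2-SVP in the gas phase for the nitro member, 4.7 kcal/mol, is lower than that for the formyl member, 9.5 kcal/mol.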